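The first thought on seeing `CCC[NH2+:9][BH3-:7].C[C@H](C(F)(F)F)[CH:6]=[O:1]>>CCC[NH:9][BH2:7].C[C@H](C(F)(F)F)[CH2:6][OH:1]` goes to the hydrogens: which one travels where? The step drawn here, read from left to right, is a transfer of two hydrogens from an amine borane to a carbonyl group. Partner A is `[BH3-:7][NH2+:9]CCC`, which bears H9, H7, B7 and N9, and partner B is `C[C@@H]([CH:6]=[O:1])C(F)(F)F`, which bears O1 and C6. As drawn, H7 is bonded to B7 and H9 to N9. H7-C6 and H9-O1 form, B7-H7 and H9-N9 break, and C6-O1 drops to a single bond.

The forecaster reasoned that the hydride move from boron to the carbonyl carbon would be the event that drives the step. The forecaster argued that the trifluoromethyl group on the carbon next to C6 should pull inductively on the carbonyl and make C6 more willing to accept hydride. That pull should bring the barrier down relative to a plain alkyl aldehyde. The forecaster expected the step to run downhill, since the boron and nitrogen left behind should be stabilised by internal donation. The forecaster inferred its barrier from a downhill, hydride-driven step with a moderately activated carbonyl. The B7-H7 bond should be noticeably stretched, and H9-N9 should only be starting to loosen. O1 should still stand well away from H9, so H9-O1 should remain long and only partly formed. The forecaster concluded that the transition state would be central overall, with the hydride transfer advanced and the proton lagging.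

Each of these claims needs a number of its own. Is there a single saddle point to examine at all? The path has a single stage, and its transition state has a single imaginary frequency of 541i cm-1. What has happened to B7-H7? The calculation has B7-H7 measuring 1.23 Å at the reactant end of the path and B7-H7 measuring 1.39 Å at the transition state. The forecast of 1.38 Å for B7-H7 proved 0.01 Å too short, which counts as a hit. And what of the oxygen end of H9? The optimised structure has H9-O1 measuring 1.39 Å. The forecast of 1.60 Å for H9-O1 proved 0.21 Å too long. The two bonds left to check are H7-C6 and H9-N9. The transition state has H7-C6 measuring 1.35 Å and H9-N9 measuring 1.13 Å.

Lengths need a common yardstick before they can be compared. The bond orders are of Wiberg's kind, in the IAO basis and the charges are IAO charges, at B3LYP-D3(BJ)/def2-SVP. How far has each bond come? Around H7, the transition state has a bond order of 0.47 for B7-H7 at the transition state and a bond order of 0.46 for H7-C6. Around H9, the transition state has a bond order of 0.62 for H9-N9 and a bond order of 0.27 for H9-O1. Set against the whole path, B7-H7 stands at 51% of its change in bond order, and H7-C6 stands at 49% of its change in bond order. For the other hydrogen, H9-O1 stands at 31% of its change in bond order, and H9-N9 stands at 30% of its change in bond order. The four forming and breaking bonds have made 40% of their change in bond order on average. The blind forecast that the transition state would be central holds: the saddle point is central.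

Does charge pass between the partners on the way up? Partner A has given up 0.32 e of charge at the transition state, and partner B has taken up 0.32 e of charge at the transition state. Which atoms show that shift? The carbonyl oxygen has O1 with a charge of -0.39 e at the reactant end of the path and O1 with a charge of -0.55 e at the transition state. Boron has B7 with a charge of -0.35 e at the reactant end of the path and B7 with a charge of -0.14 e at the transition state. And the frontier orbitals? The gap from the HOMO of partner A to the LUMO of partner B at B3LYP-D3(BJ)/def2-SVP, 6.0 eV, is smaller than the gap from the HOMO of partner B to the LUMO of partner A at B3LYP-D3(BJ)/def2-SVP, 8.0 eV.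

Only the energies remain to be asked about. Unless something else is named, an energy here is a free energy (low modes after Grimme, 1 M) at ωB97M-V/def2-TZVP on geometries from B3LYP-D3(BJ)/def2-SVP in the gas phase and a barrier is counted from the complex of the two partners. What does it cost to bend the partners into shape? In the calculation, the electronic distortion energy of partner A at B3LYP-D3(BJ)/def2-SVP in the gas phase, 19.9 kcal/mol, is larger than that of partner B, 17.2 kcal/mol. Opposite that cost stands an electronic interaction energy of -42.2 kcal/mol between the two distorted partners at the transition state at B3LYP-D3(BJ)/def2-SVP in the gas phase. How does the step end? The two minima are separated by a reaction energy that comes to -18.2 kcal/mol in free energy (low modes after Grimme, 1 M) between the minima at the two ends of the path at ωB97M-V/def2-TZVP//B3LYP-D3(BJ)/def2-SVP in the gas phase. And how high is the climb? One set of structures, the saddle point and the minima on both sides as optimised at B3LYP-D3(BJ)/def2-SVP, gives a barrier in free energy (low modes after Grimme, 1 M) above the complex of the two partners in the gas phase of 8.6 kcal/mol at B3LYP-D3(BJ)/def2-SVP, 10.0 kcal/mol at M06-2X/def2-TZVP, 11.2 kcal/mol at ωB97X-D/6-311+G(d,p), 11.6 kcal/mol at ωB97X-D/def2-TZVP and 12.2 kcal/mol at ωB97M-V/def2-TZVP. The blind forecast of 20.0 kcal/mol for the barrier in free energy (low modes after Grimme, 1 M) above the complex of the two partners at ωB97M-V/def2-TZVP//B3LYP-D3(BJ)/def2-SVP in the gas phase proved 7.8 kcal/mol too high.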